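Start at the reactant end of the path, where every bond is still as drawn, and take the reaction as a whole: `C[Si](C)(C)[O:7][C:6][CH3:5]>>C[Si](C)(C)[O:7][CH:6]=[CH2:5]`. As drawn, from left to right, this step is a 1,2-shift of hydrogen in a singlet carbene.

I read the left side the way I read any substrate on a bench sheet, atom by atom. C6 is the carbene carbon. As drawn it carries two bonds, one to C5 and one to O7, and it has no hydrogen on it. C5 is a methyl carbon with three hydrogens, and H5 is the one of those three that moves. O7 stands between C6 and a silicon atom, and that silicon bears three methyl groups, which makes up a trimethylsilyl group. So the carbene carbon has two neighbours, a methyl group on one side and a silyloxy group on the other, and the silicon stands next to the reacting atoms, attached through O7.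

The right side is a trimethylsilyl vinyl ether. C6 now holds the former H5, and C5 has kept two hydrogens and is a methylene end. A double bond joins C5 and C6, and O7 with its silyl group is still attached to C6.

Now the bookkeeping, which is what I would want to see on any scheme. One bond forms, H5-C6. One bond breaks, H5-C5. C5-C6 rises to a double bond. C6-O7 is drawn as a single bond on both sides. The silicon-oxygen bond and the three methyl groups on silicon are drawn the same on both sides too.

The hydrogen therefore moves from C5 to the neighbouring C6, and it stays on the two-carbon unit as it goes. The atoms taking part are H5, C5 and C6, with O7 attached to C6 at both ends of the path. This is one molecule rearranging, with no partner and no reagent, and both sides hold the same atoms. Neither structure has a ring, and neither has a formal charge.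

At B3LYP-D3(BJ)/def2-SVP in the gas phase: electronic energies, counted from the minimum at the reactant end of the path; a bond's progress is the share made of its change in Wiberg bond order between the path's two ends. The barrier comes to 21.9 kcal/mol, the reaction energy to -51.6 kcal/mol. The saddle point in numbers: H5-C6 1.32 Å (bond order 0.46) and H5-C5 1.33 Å (bond order 0.45). 50%: so far, on the mean, the two forming and breaking bonds have come at the saddle point; over 74 steps of the class, computed alike, the median is 48%, and the middle eight tenths run from 38% to 52%: this step lies inside that span. Of these steps the half with a reaction energy of -53.6 kcal/mol or under has its saddle points at a median of 44%, the other half at 51%: in this class the bonds have come less far at the saddle points of the more downhill steps; this step is of the less downhill half. From class to class: of the 116 classes computed alike, the third whose median reaction energies are the most downhill (-107.7 kcal/mol to -31.9 kcal/mol) has its classes' saddle points at a median of 27%, the middle third 40%, the third at the uphill end (-6.0 kcal/mol to +37.8 kcal/mol) 51%; this step's class, at -53.6 kcal/mol, is of the first third; for related steps textbooks know this direction, the more downhill the earlier the saddle point, as the Hammond postulate. A next step of this step's class has 10 points to allow for around the class's median: eight of ten or more of its steps keep within that; less far the more downhill that next step is.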